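Two bonds have to be made in `[N-:4]=[N+:2]=[O:8].CCC(=O)/[CH:1]=[CH:6]\C>>CCC(=O)[C@@H:1]1[O:8][N:2]=[N:4][C@@H:6]1C`: O8-C1 and N4-C6. The oxygen O8 at one end of `[N-:4]=[N+:2]=[O:8]` goes to C1, which carries the carbonyl group, and the nitrogen N4 at the other end goes to C6, which carries the methyl group. In the drawing, nothing is broken outright: O8-N2 drops to a single bond, and so does C1-C6. The product `CCC(=O)[C@@H:1]1[O:8][N:2]=[N:4][C@@H:6]1C` holds a ring of five atoms: C1, O8, N2, N4 and C6. The step drawn here, read from left to right, is a 1,3-dipolar cycloaddition of nitrous oxide to an alkene.

How high is the saddle point between these two ends? And what becomes of that number when the kind of energy, the level of theory or the medium is changed? A reference point comes before any answer: energies are given in electronic energy at ωB97M-V/def2-TZVP//B3LYP-D3(BJ)/def2-SVP in the gas phase and a barrier is counted from the separated molecules, unless something else is named. From there, the step has to pass a 29.4 kcal/mol barrier at ωB97M-V/def2-TZVP//B3LYP-D3(BJ)/def2-SVP in the gas phase, in electronic energy, above the separated molecules.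

Now for the kinds of energy, starting from that bare electronic value. Zero-point energy is the vibrational energy that a molecule keeps even in its lowest quantum state. Including it brings a 30.5 kcal/mol barrier at ωB97M-V/def2-TZVP//B3LYP-D3(BJ)/def2-SVP in the gas phase, in electronic energy with zero-point energy, above the separated molecules. Enthalpy comes out at a 29.7 kcal/mol barrier at ωB97M-V/def2-TZVP//B3LYP-D3(BJ)/def2-SVP in the gas phase, in enthalpy, above the separated molecules. Passing to free energy brings a 41.6 kcal/mol barrier at ωB97M-V/def2-TZVP//B3LYP-D3(BJ)/def2-SVP in the gas phase, in free energy (harmonic, 1 atm), above the separated molecules. The treatment of the low modes enters next, with a 41.8 kcal/mol barrier at ωB97M-V/def2-TZVP//B3LYP-D3(BJ)/def2-SVP in the gas phase, in free energy (low modes after Grimme, 1 atm), above the separated molecules. The standard state then enters in two forms: the harmonic treatment has a 39.7 kcal/mol barrier at ωB97M-V/def2-TZVP//B3LYP-D3(BJ)/def2-SVP in the gas phase, in free energy (harmonic, 1 M), above the separated molecules, and the low-mode treatment has a 39.9 kcal/mol barrier at ωB97M-V/def2-TZVP//B3LYP-D3(BJ)/def2-SVP in the gas phase, in free energy (low modes after Grimme, 1 M), above the separated molecules.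

What do other levels make of the same geometries? The barrier in electronic energy above the separated molecules in the gas phase, always with the saddle point and the minima on both sides as optimised at B3LYP-D3(BJ)/def2-SVP, comes to 24.5 kcal/mol at B3LYP-D3(BJ)/def2-SVP, 27.8 kcal/mol at B3LYP-D3(BJ)/def2-TZVP, 24.7 kcal/mol at PBE0-D3(BJ)/def2-SVP, 28.9 kcal/mol at ωB97X-D/def2-SVP and 29.4 kcal/mol at ωB97M-V/def2-TZVP. Three shifts start from the level of the geometries. For the first, in electronic energy in the gas phase, the change from B3LYP-D3(BJ)/def2-SVP to B3LYP-D3(BJ)/def2-TZVP//B3LYP-D3(BJ)/def2-SVP raises the barrier, counted from the separated molecules, by 3.3 kcal/mol. For the second, in electronic energy in the gas phase, the change from B3LYP-D3(BJ)/def2-SVP to PBE0-D3(BJ)/def2-SVP//B3LYP-D3(BJ)/def2-SVP moves the barrier, counted from the separated molecules, by 0.2 kcal/mol: the two values count as about the same. For the third, in electronic energy in the gas phase, the change from B3LYP-D3(BJ)/def2-SVP to ωB97X-D/def2-SVP//B3LYP-D3(BJ)/def2-SVP raises the barrier, counted from the separated molecules, by 4.4 kcal/mol.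

The medium comes at the end of this survey, with two continuum models for each of two solvents. For acetonitrile, going from the gas phase to a conductor-like polarizable continuum model of acetonitrile at B3LYP-D3(BJ)/def2-SVP, in electronic energy, moves the barrier, counted from the separated molecules, by 0.7 kcal/mol: the two values count as about the same. The second model of that solvent behaves in this way: going from the gas phase to the SMD (solvation model based on density) continuum model of acetonitrile at B3LYP-D3(BJ)/def2-SVP, in electronic energy, moves the barrier, counted from the separated molecules, by 0.8 kcal/mol: the two values count as about the same. For toluene, going from the gas phase to a conductor-like polarizable continuum model of toluene at B3LYP-D3(BJ)/def2-SVP, in electronic energy, moves the barrier, counted from the separated molecules, by 0.4 kcal/mol: the two values count as about the same. The second model of that solvent behaves in this way: going from the gas phase to the SMD (solvation model based on density) continuum model of toluene at B3LYP-D3(BJ)/def2-SVP, in electronic energy, moves the barrier, counted from the separated molecules, by 0.3 kcal/mol: the two values count as about the same.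

Where does the step lead? The step has a reaction energy of 3.0 kcal/mol at B3LYP-D3(BJ)/def2-SVP in the gas phase, in electronic energy, between the minima at the two ends of the path. It also has a reaction energy of -4.5 kcal/mol at ωB97M-V/def2-TZVP//B3LYP-D3(BJ)/def2-SVP in the gas phase, in electronic energy, between the minima at the two ends of the path.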